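`CC[N:1](/[CH:9]=[N:6]/c1cccc(C#N)c1)[C:4](C)=O`

Start with the left-hand structure. N1 carries an ethyl group and the acetyl group, whose carbonyl carbon is C4. N1 is also joined to C9, which bears one hydrogen and is double-bonded to N6, and N6 carries a phenyl ring with a cyano group on it. The step as drawn is `CC[N:1](/[CH:9]=[N:6]/c1cccc(C#N)c1)[C:4](C)=O>>CC/[N:1]=[CH:9]/[N:6](c1cccc(C#N)c1)[C:4](C)=O`. The step drawn here, read from left to right, is a 1,3-shift of an acyl group between the two nitrogens of an amidine. On the right-hand side the acetyl group sits on N6 and the ethyl group stays on N1. The C4-N6 bond forms and the C4-N1 bond breaks. N1-C9 rises to a double bond, and C9-N6 drops to a single bond.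

The forecaster pictured C4 bonded to both nitrogens at once, with a tetrahedral carbon. It reasoned that the forming and breaking bonds would sit at a sharp angle. The carbonyl should also lose its conjugation to the nitrogen lone pair along the way, and the forecaster judged the crossing to be costly. For the two ends, the forecaster argued that N6 would be the poorer donor to the carbonyl, since its lone pair would be shared with the electron-poor ring. Moving the acetyl group there should cost energy, and the aryl imine conjugation should be lost as well. The stronger double bond of the alkyl imine should pay some of this back, and the product was expected to lie uphill.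

Now for the height of the climb: unless something else is named, barriers are counted from the reactant at its lowest located minimum and given in electronic energy, in the gas phase, at ωB97M-V/def2-TZVP//B3LYP-D3(BJ)/def2-SVP. The calculation places the saddle point at a 41.0 kcal/mol barrier in electronic energy above the reactant at its lowest located minimum at ωB97M-V/def2-TZVP//B3LYP-D3(BJ)/def2-SVP in the gas phase. The blind forecast of 34.0 kcal/mol for the barrier in electronic energy above the reactant at its lowest located minimum at ωB97M-V/def2-TZVP//B3LYP-D3(BJ)/def2-SVP in the gas phase came out 7.0 kcal/mol too low. Next on the ladder stands a 39.0 kcal/mol barrier in electronic energy with zero-point energy above the reactant at its lowest located minimum at ωB97M-V/def2-TZVP//B3LYP-D3(BJ)/def2-SVP in the gas phase. Enthalpy brings a 39.1 kcal/mol barrier in enthalpy above the reactant at its lowest located minimum at ωB97M-V/def2-TZVP//B3LYP-D3(BJ)/def2-SVP in the gas phase. Free energy comes with a 38.5 kcal/mol barrier in free energy (harmonic, 1 atm) above the reactant at its lowest located minimum at ωB97M-V/def2-TZVP//B3LYP-D3(BJ)/def2-SVP in the gas phase. Treating the low modes after Grimme gives a 38.9 kcal/mol barrier in free energy (low modes after Grimme, 1 atm) above the reactant at its lowest located minimum at ωB97M-V/def2-TZVP//B3LYP-D3(BJ)/def2-SVP in the gas phase. The standard state of a free energy for a dissolved species is the reference concentration at which that species is counted. On that footing the harmonic treatment gives a 38.5 kcal/mol barrier in free energy (harmonic, 1 M) above the reactant at its lowest located minimum at ωB97M-V/def2-TZVP//B3LYP-D3(BJ)/def2-SVP in the gas phase. The Grimme treatment gives a 38.9 kcal/mol barrier in free energy (low modes after Grimme, 1 M) above the reactant at its lowest located minimum at ωB97M-V/def2-TZVP//B3LYP-D3(BJ)/def2-SVP in the gas phase.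

That leaves where the step leads. The path ends with a reaction energy that comes to 7.3 kcal/mol in electronic energy between the minima at the two ends of the path at B3LYP-D3(BJ)/def2-SVP in the gas phase. It also carries a reaction energy that comes to 6.0 kcal/mol in electronic energy between the minima at the two ends of the path at ωB97M-V/def2-TZVP//B3LYP-D3(BJ)/def2-SVP in the gas phase. The step has a reaction energy that comes to 5.5 kcal/mol in electronic energy between the reactant and the product, each at its lowest located minimum at ωB97M-V/def2-TZVP//B3LYP-D3(BJ)/def2-SVP in the gas phase. On the energy of the product, the blind forecast of 3.0 kcal/mol for the reaction energy in electronic energy between the reactant and the product, each at its lowest located minimum at ωB97M-V/def2-TZVP//B3LYP-D3(BJ)/def2-SVP in the gas phase came out 2.5 kcal/mol too low.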